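Which of the two new bonds in this step starts to change ahead of the other? The step as drawn is `Cl[C:9]#[N+:3][O-:6].CC/[CH:5]=[N:2]/C>>CC[C@@H:5]1[O:6][N:3]=[C:9](Cl)[N:2]1C`. As drawn, from left to right, this step is a 1,3-dipolar cycloaddition of a nitrile oxide to an imine. Partner A is `[O-:6][N+:3]#[C:9]Cl`, which bears N3, O6 and C9, and partner B is `CC/[CH:5]=[N:2]/C`, which bears N2 and C5.

Start with what the drawing settles. C9-N2 and O6-C5 are the new bonds, and the product holds a ring of five atoms. C9 carries the chlorine, N2 carries a methyl group, and C5 carries an ethyl group and a hydrogen. C9-N3 is drawn triple in partner A and double in the product, while N2-C5 is drawn double in partner B and single in the product. What the drawing leaves open is how far each of these bonds has come at the top of the path.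

At the transition state the reacting atoms form a ring of five atoms, with 2.07 Å for C9-N2 and 2.59 Å for O6-C5 at the transition state. Set beside these stand C9-N2 measuring 1.38 Å at the product end of the path and O6-C5 measuring 1.44 Å. Can distances alone tell how much bonding exists at that point? A second measure helps: the charges are IAO charges and the bond orders are of Wiberg's kind, in the IAO basis, at B3LYP-D3(BJ)/def2-SVP. The bond order of C9-N2 at the transition state, 0.28, is larger than that of O6-C5, 0.12. Among the bonds already present, the calculation has C9-N3 with a bond order of 2.07 at the transition state and N2-C5 with a bond order of 1.76. The two forming bonds have made 19% of their change in bond order on average, and the transition state is early. As for the opening question, along the path C9-N2 changes before O6-C5, and the path runs in two stages through a single transition state, with no minimum between them.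

Which partner gives electrons? Partner B has given up 0.13 e of charge at the transition state, and partner A has taken up 0.13 e of charge at the transition state. And the frontier orbitals? The gap from the HOMO of partner B to the LUMO of partner A at B3LYP-D3(BJ)/def2-SVP, 5.9 eV, is smaller than the gap from the HOMO of partner A to the LUMO of partner B at B3LYP-D3(BJ)/def2-SVP, 7.2 eV.

How high is the climb? Energies are given in electronic energy at ωB97M-V/def2-TZVP//B3LYP-D3(BJ)/def2-SVP in the gas phase and a barrier is counted from the separated molecules, unless something else is named. The calculation gives a 7.6 kcal/mol barrier at ωB97M-V/def2-TZVP//B3LYP-D3(BJ)/def2-SVP in the gas phase, in electronic energy, above the separated molecules. What does it cost to bend each partner into shape? The electronic distortion energy of partner A at B3LYP-D3(BJ)/def2-SVP in the gas phase, 13.4 kcal/mol, is larger than that of partner B, 2.4 kcal/mol. A second account of the climb comes from these costs: the 13.4 kcal/mol of electronic energy to distort partner A, the 2.4 kcal/mol of electronic energy to distort partner B and the electronic interaction energy of -12.1 kcal/mol between them add up to the barrier of 3.7 kcal/mol in electronic energy above the separated molecules at B3LYP-D3(BJ)/def2-SVP in the gas phase.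

Where does the step end? The calculation places it at a -56.8 kcal/mol reaction energy at ωB97M-V/def2-TZVP//B3LYP-D3(BJ)/def2-SVP in the gas phase, in electronic energy, between the separate, relaxed molecules of the two sides.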